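On seeing `C[c:6]1[n:9][n:7](-c2cccc(OC(F)(F)F)c2)[c:1](=O)[o:3]1>>C[C:6]#[N+:9][N-:7]c1cccc(OC(F)(F)F)c1.O=[C:1]=[O:3]` the forecaster reasoned that the two breaking bonds would not be equivalent. The step drawn here, read from left to right, is a loss of carbon dioxide from a 1,3,4-oxadiazol-2(3H)-one to a nitrile imine.

Start with what the drawing gives. The ring of the reactant holds five atoms. C6 carries the methyl group and is joined to N9 and O3. N7 carries the aryl ring and is joined to N9 and C1. C1 carries the carbonyl oxygen and is joined to O3. The trifluoromethoxy group sits on the aryl ring, meta to N7. Two bonds break in the drawing, C6-O3 and N7-C1. C1, O3 and the carbonyl oxygen leave as carbon dioxide. C6, N9 and N7 stay behind as an open chain, with the methyl group at one end and the aryl ring at the other. In the product C6 and N9 are drawn with a triple bond, N9 carries a formal plus charge and N7 a formal minus charge.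

The forecaster reasoned that stretching C6-O3 while N7-C1 stayed largely intact would give a ring-opened form with separated charges. It pictured C6 as the positive end, helped by N9 and the methyl group. The negative end was thought to lie in the carbon dioxide unit still attached to N7. The opposite sequence, with N7 leaving C1 first, was thought to be a poorer distortion. The forecaster concluded that C6-O3 would be much further along at the transition state and that N7-C1 would be only moderately stretched. The forecaster judged the trifluoromethoxy group too remote to change this. On the energy side, the reactant should be a stabilised ring with a strong carbonyl, and the products should be a high-energy dipole plus carbon dioxide. The forecaster reasoned that a break-up of this kind should cost energy overall and should put the transition state late. It also argued that the amount of bond breaking should set the barrier.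

Three questions are left for the calculation. How long do the two ring bonds get, how far have they come, and what does the step cost?

The computed path opens with C6-O3 measuring 1.36 Å at the reactant end of the path and N7-C1 measuring 1.39 Å. On the methyl side the optimised structure has C6-O3 measuring 2.28 Å at the transition state. The forecast of 2.05 Å for C6-O3 is 0.23 Å shorter than the calculated value. On the nitrogen side the same structure has N7-C1 measuring 1.77 Å. The forecast of 1.80 Å for N7-C1 is 0.03 Å longer than the calculated value and counts as a hit.

Lengths are one measure, and the electrons give another. By bond order is meant the Wiberg bond order in the IAO basis, by charge the IAO charge, at B3LYP-D3(BJ)/def2-SVP. The two breaking bonds come out with C6-O3 with a bond order of 0.15 at the transition state and N7-C1 with a bond order of 0.52. Around the ring the same structure has C6-N9 with a bond order of 2.23, C1-O3 with a bond order of 1.61 and N9-N7 with a bond order of 1.24. Measured against the whole change, C6-O3 stands at 86% of its change in bond order, and N7-C1 stands at 55% of its change in bond order. On average the two breaking bonds stand at 70% of their change in bond order. Along the path the bonds change in one stage. The blind forecast that the transition state would be late holds: this is a late transition state.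

That leaves the cost of the step. Energies are given in enthalpy at ωB97M-V/def2-TZVP//B3LYP-D3(BJ)/def2-SVP in the gas phase, unless something else is named, and a barrier is counted from the reactant at its lowest located minimum. For the overall change the calculation returns a reaction energy of 45.4 kcal/mol in enthalpy between the separate, relaxed molecules of the two sides at ωB97M-V/def2-TZVP//B3LYP-D3(BJ)/def2-SVP in the gas phase. For the step itself it gives a barrier in enthalpy above the reactant at its lowest located minimum at ωB97M-V/def2-TZVP//B3LYP-D3(BJ)/def2-SVP in the gas phase that comes to 56.7 kcal/mol. The blind forecast of 38.0 kcal/mol for the barrier in enthalpy above the reactant at its lowest located minimum at ωB97M-V/def2-TZVP//B3LYP-D3(BJ)/def2-SVP in the gas phase lies 18.7 kcal/mol under the calculated value.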